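In `C[C:6](=[O:5])[C@H:1](c1ccco1)[SiH3:9]`, C1 carries a silyl group, a hydrogen and a 2-furyl ring, and it is bonded to C6, a carbonyl carbon that also bears a methyl group and O5. Its partner `C[C:6](=[O:5])[C@H:1](c1ccncc1)[SiH3:9]` has a 4-pyridyl ring on C1 in place of the 2-furyl ring, and nothing else is altered. The step drawn for the 2-furyl member is `C[C:6](=[O:5])[C@H:1](c1ccco1)[SiH3:9]>>C/[C:6]([O:5][SiH3:9])=[CH:1]/c1ccco1`. Si9-O5 forms and Si9-C1 breaks, while C1-C6 rises to a double bond and C6-O5 drops to a single bond. The same bonds change in the 4-pyridyl member. The varied group stands directly on C1, an atom that loses a bond.

The forecaster pictured a transition state with silicon bridging C1 and O5. The forecaster reasoned that C1 would take on negative charge as its bond to silicon stretched. It expected the barrier to respond mainly to how well the ring could stabilise that charge. The forecaster argued that the 4-pyridyl ring could pass such charge on to its nitrogen. The 2-furyl ring was thought to offer no low-lying acceptor site. The forecaster assumed that the two rings would differ little in the reactant. The forecaster concluded that the 4-pyridyl member would have the lower barrier. The charge on C1 was expected to stay partial, which should limit the gap between the two barriers.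

Barriers are counted from the reactant at its lowest located minimum; unless something else is named they are given in electronic energy, in the gas phase, at ωB97M-V/def2-TZVP//B3LYP-D3(BJ)/def2-SVP. The blind forecast that the 4-pyridyl member would have the lower barrier holds: the barrier in electronic energy above the reactant at its lowest located minimum at ωB97M-V/def2-TZVP//B3LYP-D3(BJ)/def2-SVP in the gas phase for the 4-pyridyl member, 27.7 kcal/mol, is lower than that for the 2-furyl member, 29.8 kcal/mol. The barrier in electronic energy above the reactant at its lowest located minimum at ωB97M-V/def2-TZVP//B3LYP-D3(BJ)/def2-SVP in the gas phase of the 2-furyl member lies 2.1 kcal/mol above that of the 4-pyridyl member. The blind forecast of 3.0 kcal/mol for the gap by which the 4-pyridyl member would lie below the other, both barriers taken in electronic energy above the reactant at its lowest located minimum at ωB97M-V/def2-TZVP//B3LYP-D3(BJ)/def2-SVP in the gas phase, came out 0.9 kcal/mol too large, which counts as a hit.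

The two saddle points come next, beginning with the bonds to silicon. Si9-C1 is the bond at the atom that carries the varied group, and Si9-O5 is the bond that replaces it. By bond order is meant the Wiberg bond order in the IAO basis, by charge the IAO charge, at B3LYP-D3(BJ)/def2-SVP. At the transition state of the 2-furyl member, Si9-C1 and Si9-O5 are about equally far along, and Si9-C1 and Si9-O5 are about equally far along at the transition state of the 4-pyridyl member. Set side by side, the two members are about the same in the share of its change in bond order that Si9-O5 has made, the share of its change in bond order that Si9-C1 has made and the charge on Si9, all at the transition state. Along the path, the transition state is central in both members.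

The charges on the two ends of the migration remain. At the carbon end, the 2-furyl member shows a charge of -0.40 e on C1 at the transition state of the 2-furyl member, and the 4-pyridyl member shows a charge of -0.38 e on C1 at the transition state of the 4-pyridyl member. Turning to the oxygen, the charge on O5 at the transition state of the 2-furyl member, -0.44 e, is more positive than that at the transition state of the 4-pyridyl member, -0.47 e.

Where the step ends, the reaction energy in electronic energy between the separate, relaxed molecules of the two sides at ωB97M-V/def2-TZVP//B3LYP-D3(BJ)/def2-SVP in the gas phase for the 4-pyridyl member, -10.1 kcal/mol, and that for the 2-furyl member, -10.6 kcal/mol, are about the same. A final comparison returns to the barriers: the barrier in electronic energy above the reactant at its lowest located minimum at B3LYP-D3(BJ)/def2-SVP in the gas phase for the 4-pyridyl member, 30.6 kcal/mol, is lower than that for the 2-furyl member, 32.5 kcal/mol.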